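How does this ring come open, and what does the opening cost?

Begin with the bonds. In the reaction as drawn, `CCC(=O)[C:2]1=[CH:5][C:3](=O)[CH2:1]1>>CCC(=O)[C:2]([CH:5]=[C:3]=O)=[CH2:1]`, C3-C1 breaks and no new bond forms. As drawn, from left to right, this step is an electrocyclic ring opening of a cyclobutenone to a vinylketene.

Now read the two sides against each other. The ring on the left has four atoms. C3 carries the carbonyl oxygen, C1 is the methylene carbon, and C2 carries the propanoyl side chain. Comparing the drawings, C2-C1 rises to a double bond, C3-C5 rises to a double bond, and C5-C2 drops to a single bond. That leaves several things to settle. How long does the breaking bond get at the saddle point? Do its two carbons take up charge as they separate? Where between the two ends does the saddle point lie?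

Take the distance at the start. The optimised structures show a C3-C1 distance of 1.57 Å at the reactant end of the path and a C3-C1 distance of 2.09 Å at the transition state. The charges are IAO charges and the bond orders are of Wiberg's kind, in the IAO basis, at B3LYP-D3(BJ)/def2-SVP. So how far has that bond come? C3-C1 stands at 54% of its change in bond order at the transition state, with a bond order of 0.46 for C3-C1. And the bonds next to it? Among them, the calculation has a bond order of 1.31 for C3-C5, a bond order of 1.30 for C2-C1 and a bond order of 1.42 for C5-C2.

Next, the charges on the two separating carbons. The calculation has C3 with a charge of 0.38 e at the reactant end of the path and C1 with a charge of -0.31 e. Beside these stand C3 with a charge of 0.40 e at the transition state and C1 with a charge of -0.38 e.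

As for the position on the path, this is a central transition state. What is more, the path runs in one stage.

How high is the climb? The setting, unless another is named: electronic energy with zero-point energy, ωB97M-V/def2-TZVP//B3LYP-D3(BJ)/def2-SVP, the gas phase, with a barrier measured from the reactant at its lowest located minimum. Keeping the structures of the saddle point and of the minima on both sides as B3LYP-D3(BJ)/def2-SVP gave them, the barrier in electronic energy with zero-point energy above the reactant at its lowest located minimum in the gas phase is 25.2 kcal/mol at B3LYP-D3(BJ)/def2-SVP, 27.5 kcal/mol at M06-2X/def2-TZVP, 28.2 kcal/mol at PBE0-D3(BJ)/def2-SVP, 30.0 kcal/mol at ωB97X-D/def2-SVP and 28.0 kcal/mol at ωB97M-V/def2-TZVP. And in a polar continuum? The barrier, counted from the reactant at its lowest located minimum, rises by 2.5 kcal/mol on the way from the gas phase into the SMD (solvation model based on density) continuum model of acetonitrile, at B3LYP-D3(BJ)/def2-SVP, in electronic energy.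

Where does the step end? Back in the gas phase, the opening comes to a -6.4 kcal/mol reaction energy in electronic energy with zero-point energy between the reactant and the product, each at its lowest located minimum at ωB97M-V/def2-TZVP//B3LYP-D3(BJ)/def2-SVP in the gas phase.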